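I start with what is drawn. The chloro member is `Cl[C:6]([CH:9]=[C:10]=[O:4])=[O:2].FC(F)(F)[C:8]#[CH:5]>>FC(F)(F)[c:8]1[c:10](=[O:4])[cH:9][c:6](Cl)[o:2][cH:5]1`. The methyl member is `C[C:6](=[O:2])[CH:9]=[C:10]=[O:4].FC(F)(F)[C:8]#[CH:5]>>C[c:6]1[o:2][cH:5][c:8](C(F)(F)F)[c:10](=[O:4])[cH:9]1`. The two reactions share the partner `[CH:5]#[C:8]C(F)(F)F`, with the trifluoromethyl group on C8 and a hydrogen on C5. The other partner differs in one place, the group on C6. I fix the atoms around that group. C6 is bonded to O2 and to C9, and C9 joins C6 to C10. C10 still carries O4. Two bonds form: O2-C5 and C10-C8. The group on C6 therefore sits right next to O2, an atom that gains a bond. C9 stands between C6 and C10, the other atom that gains one. Each product has a six-membered ring holding O2, C5, C8, C10, C9 and C6.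

Before any number, I set down what a forecaster expected from these structures. The forecaster reasoned that a methyl group would stabilise positive charge developing on the O2-C6 unit. It thought that methyl would also make O2 a slightly better nucleophile. The forecaster reasoned that a chloro group would pull electron density away and would make O2 less nucleophilic. It judged that the chloro group might help attack at C10, but that this gain should be small. The forecaster expected the methyl member to have the lower barrier, and it guessed a value for the gap.

Barriers are counted from the separated molecules; unless something else is named they are given in electronic energy, in the gas phase, at ωB97M-V/def2-TZVP//B3LYP-D3(BJ)/def2-SVP. The blind forecast that the methyl member would have the lower barrier holds: the barrier in electronic energy above the separated molecules at ωB97M-V/def2-TZVP//B3LYP-D3(BJ)/def2-SVP in the gas phase for the chloro member, 24.9 kcal/mol, is higher than that for the methyl member, 21.4 kcal/mol. Now the size of the gap: the blind forecast of 1.5 kcal/mol for the gap by which the methyl member would lie below the other, both barriers taken in electronic energy above the separated molecules at ωB97M-V/def2-TZVP//B3LYP-D3(BJ)/def2-SVP in the gas phase, came out 2.0 kcal/mol too small, which counts as a hit. In the calculation, the barrier in electronic energy above the separated molecules at ωB97M-V/def2-TZVP//B3LYP-D3(BJ)/def2-SVP in the gas phase of the chloro member lies 3.5 kcal/mol above that of the methyl member.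

I turn to the two transition states. Charges are IAO charges and bond orders are Wiberg bond orders in the IAO basis, at B3LYP-D3(BJ)/def2-SVP. The varied group stands beside O2. I begin there. In the optimised structures, the charge on O2 at the transition state of the chloro member, -0.38 e, is more positive than that at the transition state of the methyl member, -0.41 e. O2 is closing onto C5, and I look at that atom next. I find C5 with a charge of 0.01 e at the transition state of the chloro member and C5 with a charge of -0.01 e at the transition state of the methyl member.

How evenly do the two forming bonds change? The synchronicity at the transition state of the chloro member, 0.82, is smaller than that at the transition state of the methyl member, 1.00. I check the methyl member on its own: C10-C8 and O2-C5 are about equally far along at the transition state of the methyl member. I take the remaining progress and charges in one go. The two members are about the same in the mean share of their change in bond order that the two forming bonds have made, the charge on C10 and the charge on C8, all at the transition state. And the position on the path? The transition state is early in both members.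

Where does each step end? The reaction energy in electronic energy between the separate, relaxed molecules of the two sides at ωB97M-V/def2-TZVP//B3LYP-D3(BJ)/def2-SVP in the gas phase for the methyl member, -61.8 kcal/mol, is lower than that for the chloro member, -50.1 kcal/mol.

I close with the pair of barriers from the method that gave the geometries. The barrier in electronic energy above the separated molecules at B3LYP-D3(BJ)/def2-SVP in the gas phase for the chloro member, 17.8 kcal/mol, is higher than that for the methyl member, 13.8 kcal/mol.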